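Notes to self on one change. Start with the drawing. The diene `C[C:7]1=[CH:4]C[CH:3]=[CH:1]1` carries a methyl group on C7, and C7 is bonded to C4, one end of the diene; C3 is the other end. Both members use this diene. The fluoro member pairs it with the aldehyde `[O:9]=[CH:6]CF`, where one fluorine sits on the carbon bound to the carbonyl carbon C6. The difluoromethyl member uses `[O:9]=[CH:6]CC(F)F` instead: a methylene stands on C6, and the next carbon bears two fluorines. The fluoro reaction as drawn is `C[C:7]1=[CH:4]C[CH:3]=[CH:1]1.FC[CH:6]=[O:9]>>C[C:7]1=[CH:1][C@@H:3]2C[C@H:4]1[C@H:6](CF)[O:9]2`. C4-C6 forms, C3-O9 forms, C6-O9, C4-C7 and C1-C3 drop to single bonds and C7-C1 rises to a double bond. The path studied is endo for each member.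

The forecaster reasoned that the barrier would depend on how electrophilic C6 would be and on how the endo arrangement would accommodate the side chain. It expected the single fluorine on the neighbouring carbon to pull strongly at C6. It thought that two remote fluorines would deliver roughly the same pull or slightly less, since inductive effects should fade with each intervening bond. The forecaster expected the larger difluoromethyl group to pay a small cost in the endo arrangement. It reasoned that the two pulls would nearly compensate and that this cost would tip the balance. The forecaster concluded that the fluoro member would have the lower barrier. It guessed a figure for the gap as well.

Unless something else is named, an energy here is an electronic energy at ωB97M-V/def2-TZVP on geometries from B3LYP-D3(BJ)/def2-SVP in the gas phase and a barrier is counted from the separated molecules. On the ordering, the blind forecast that the fluoro member would have the lower barrier holds: the barrier in electronic energy above the separated molecules at ωB97M-V/def2-TZVP//B3LYP-D3(BJ)/def2-SVP in the gas phase for the difluoromethyl member, 16.5 kcal/mol, is higher than that for the fluoro member, 14.6 kcal/mol. The blind forecast of 1.2 kcal/mol for the gap by which the fluoro member would lie below the other, both barriers taken in electronic energy above the separated molecules at ωB97M-V/def2-TZVP//B3LYP-D3(BJ)/def2-SVP in the gas phase, came out 0.7 kcal/mol too small, which counts as a hit. Going from one member to the other, the barrier in electronic energy above the separated molecules at ωB97M-V/def2-TZVP//B3LYP-D3(BJ)/def2-SVP in the gas phase of the difluoromethyl member lies 1.9 kcal/mol above that of the fluoro member.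

Now the transition states. By bond order is meant the Wiberg bond order in the IAO basis, at B3LYP-D3(BJ)/def2-SVP. The side chain stands on C6. The bond to ask about is C4-C6, and then its partner C3-O9. At the transition state of the fluoro member, C4-C6 is further along than C3-O9, and C4-C6 is further along than C3-O9 at the transition state of the difluoromethyl member. Setting the two members side by side, the two members are about the same in the C4-C6 distance, the C3-O9 distance, the mean share of their change in bond order that the two forming bonds have made and the synchronicity, all at the transition state. As for position along the path, the transition state is central in both members.

At the far end of the step, the reaction energy in electronic energy between the separate, relaxed molecules of the two sides at ωB97M-V/def2-TZVP//B3LYP-D3(BJ)/def2-SVP in the gas phase for the fluoro member, -16.3 kcal/mol, is lower than that for the difluoromethyl member, -14.8 kcal/mol. Last, the barrier pair once again: the barrier in electronic energy above the separated molecules at B3LYP-D3(BJ)/def2-SVP in the gas phase for the fluoro member, 9.6 kcal/mol, is lower than that for the difluoromethyl member, 13.3 kcal/mol.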